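What barrier does the calculation give for the step `CO[C:3]1=[C:6]([Si](C)(C)C)[CH2:7][O:8][C:4](=O)[CH2:5]1>>CO[C:3]([C:6]([Si](C)(C)C)=[CH2:7])=[CH2:5].O=[C:4]=[O:8]`, and how far does that number differ from one level of theory to the next?

Two bonds have to break, C5-C4 and C7-O8, and no new link between separate atoms has to be made. The reactant is a six-membered ring, with C3, C6, C7, O8, C4 and C5 in turn; the methoxy group stands on C3 and the trimethylsilyl group on C6. C5-C4 joins a ring methylene to the carbonyl carbon, and C7-O8 joins the other ring methylene to the ring oxygen. Four further bonds change as drawn: C5-C3 rises to a double bond, C6-C7 rises to a double bond, O8-C4 rises to a double bond, and C3-C6 drops to a single bond. The chain of C5, C3, C6 and C7 ends up as the diene `C=C(OC)C(=C)[Si](C)(C)C`, and C4 leaves with O8 and the carbonyl oxygen as `O=C=O`.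

As drawn, from left to right, this step is a retro-hetero-Diels-Alder loss of carbon dioxide from a 3,6-dihydro-2-pyranone to a diene.

The saddle point and the minima on both sides were optimised at B3LYP-D3(BJ)/def2-SVP; every other level in this answer is a single point on those geometries. How high does the saddle point lie at that level? What does a second basis set give, and what do two further functionals give? What reaction energy belongs to each?

Barriers are counted from the reactant at its lowest located minimum; unless something else is named they are given in electronic energy, in the gas phase, at B3LYP-D3(BJ)/def2-SVP. The calculation gives the step a barrier of 28.9 kcal/mol in electronic energy above the reactant at its lowest located minimum at B3LYP-D3(BJ)/def2-SVP in the gas phase. For a second basis set the step comes out with a barrier of 27.6 kcal/mol in electronic energy above the reactant at its lowest located minimum at B3LYP-D3(BJ)/6-31G(d)//B3LYP-D3(BJ)/def2-SVP in the gas phase. A second functional on the original basis set yields a barrier of 33.7 kcal/mol in electronic energy above the reactant at its lowest located minimum at PBE0-D3(BJ)/def2-SVP//B3LYP-D3(BJ)/def2-SVP in the gas phase. A third functional brings a barrier of 35.6 kcal/mol in electronic energy above the reactant at its lowest located minimum at ωB97X-D/def2-SVP//B3LYP-D3(BJ)/def2-SVP in the gas phase.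

Now the reaction energies. For the two sides of the step, the calculation yields a reaction energy in electronic energy between the separate, relaxed molecules of the two sides at B3LYP-D3(BJ)/def2-SVP in the gas phase that comes to 2.8 kcal/mol. The second basis set has a reaction energy in electronic energy between the separate, relaxed molecules of the two sides at B3LYP-D3(BJ)/6-31G(d)//B3LYP-D3(BJ)/def2-SVP in the gas phase that comes to 4.0 kcal/mol. The second functional returns a reaction energy in electronic energy between the separate, relaxed molecules of the two sides at PBE0-D3(BJ)/def2-SVP//B3LYP-D3(BJ)/def2-SVP in the gas phase that comes to 9.9 kcal/mol. The third functional returns a reaction energy in electronic energy between the separate, relaxed molecules of the two sides at ωB97X-D/def2-SVP//B3LYP-D3(BJ)/def2-SVP in the gas phase that comes to 6.1 kcal/mol.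

Now the shifts against the geometry's own level, in the same order of levels. Going from B3LYP-D3(BJ)/def2-SVP to B3LYP-D3(BJ)/6-31G(d)//B3LYP-D3(BJ)/def2-SVP, in electronic energy in the gas phase, lowers the barrier, counted from the reactant at its lowest located minimum, by 1.2 kcal/mol. For the second functional, going from B3LYP-D3(BJ)/def2-SVP to PBE0-D3(BJ)/def2-SVP//B3LYP-D3(BJ)/def2-SVP, in electronic energy in the gas phase, raises the barrier, counted from the reactant at its lowest located minimum, by 4.8 kcal/mol. For the third functional, going from B3LYP-D3(BJ)/def2-SVP to ωB97X-D/def2-SVP//B3LYP-D3(BJ)/def2-SVP, in electronic energy in the gas phase, raises the barrier, counted from the reactant at its lowest located minimum, by 6.7 kcal/mol. Outside that comparison, ωB97M-V/def2-TZVP, which benchmarks usually find more accurate, gives this step a barrier of 33.0 kcal/mol and a reaction energy of +1.2 kcal/mol on the same geometries.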